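In `COC(=O)[C:3](C#N)=[N+:7]=[N-:9]` the carbon C3 carries a methyl ester group and a cyano group and is bonded to N7, which is bonded in turn to the terminal N9. In `C[C:5](C)=[S:2]` the carbon C5 carries two methyl groups and a double bond to S2. The step as drawn is `COC(=O)[C:3](C#N)=[N+:7]=[N-:9].C[C:5](C)=[S:2]>>COC(=O)[C@@:3]1(C#N)[N:7]=[N:9][C:5](C)(C)[S:2]1`. As drawn, from left to right, this step is a 1,3-dipolar cycloaddition of a diazo compound to a thiocarbonyl group. Two bonds form, C3-S2 and N9-C5, and the product holds a five-membered ring of C3, N7, N9, C5 and S2, with the ester and cyano groups on C3 and both methyl groups on C5. C3-N7 and S2-C5 each drop to a single bond.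

The saddle point and the minima on both sides were optimised at B3LYP-D3(BJ)/def2-SVP, and every other level named below is a single point on those structures. At the saddle point the reacting atoms form a ring of five atoms, and the arrangement is s-cis: the non-reacting carbonyl group on C3 has its oxygen on the same side of its bond to C3 as the double bond C3-N7.

How high does the saddle point stand above the two molecules, and what energy separates the two sides of the reaction? Unless something else is named, barriers are counted from the separated molecules and given in electronic energy, in the gas phase, at B3LYP-D3(BJ)/def2-SVP. For the climb to the saddle point, the calculation gives an 8.5 kcal/mol barrier at B3LYP-D3(BJ)/def2-SVP in the gas phase, in electronic energy, above the separated molecules. The whole step comes to a -18.4 kcal/mol reaction energy at B3LYP-D3(BJ)/def2-SVP in the gas phase, in electronic energy, between the separate, relaxed molecules of the two sides.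

What do these structures give when the basis set changes and the functional stays, with B3LYP-D3(BJ)/def2-TZVP? This single point yields a 12.5 kcal/mol barrier at B3LYP-D3(BJ)/def2-TZVP//B3LYP-D3(BJ)/def2-SVP in the gas phase, in electronic energy, above the separated molecules, and the whole step stands at a -14.0 kcal/mol reaction energy at B3LYP-D3(BJ)/def2-TZVP//B3LYP-D3(BJ)/def2-SVP in the gas phase, in electronic energy, between the separate, relaxed molecules of the two sides. Going from B3LYP-D3(BJ)/def2-SVP to B3LYP-D3(BJ)/def2-TZVP//B3LYP-D3(BJ)/def2-SVP, in electronic energy in the gas phase, raises the barrier, counted from the separated molecules, by 4.0 kcal/mol.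

Next comes PBE0-D3(BJ)/def2-SVP, which keeps the basis set of the geometry's own level. Here the climb amounts to a 7.8 kcal/mol barrier at PBE0-D3(BJ)/def2-SVP//B3LYP-D3(BJ)/def2-SVP in the gas phase, in electronic energy, above the separated molecules, and the whole step to a -24.7 kcal/mol reaction energy at PBE0-D3(BJ)/def2-SVP//B3LYP-D3(BJ)/def2-SVP in the gas phase, in electronic energy, between the separate, relaxed molecules of the two sides. Going from B3LYP-D3(BJ)/def2-SVP to PBE0-D3(BJ)/def2-SVP//B3LYP-D3(BJ)/def2-SVP, in electronic energy in the gas phase, moves the barrier, counted from the separated molecules, by 0.7 kcal/mol: the two values count as about the same. The partner level PBE0-D3(BJ)/def2-TZVP has an 11.4 kcal/mol barrier at PBE0-D3(BJ)/def2-TZVP//B3LYP-D3(BJ)/def2-SVP in the gas phase, in electronic energy, above the separated molecules, along with a -21.9 kcal/mol reaction energy at PBE0-D3(BJ)/def2-TZVP//B3LYP-D3(BJ)/def2-SVP in the gas phase, in electronic energy, between the separate, relaxed molecules of the two sides. Going from B3LYP-D3(BJ)/def2-SVP to PBE0-D3(BJ)/def2-TZVP//B3LYP-D3(BJ)/def2-SVP, in electronic energy in the gas phase, raises the barrier, counted from the separated molecules, by 2.9 kcal/mol.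

What remains are two levels that use neither of these basis sets. The single point at M06-2X/6-31G(d) yields a 12.0 kcal/mol barrier at M06-2X/6-31G(d)//B3LYP-D3(BJ)/def2-SVP in the gas phase, in electronic energy, above the separated molecules, with a -24.4 kcal/mol reaction energy at M06-2X/6-31G(d)//B3LYP-D3(BJ)/def2-SVP in the gas phase, in electronic energy, between the separate, relaxed molecules of the two sides for the whole step. Going from B3LYP-D3(BJ)/def2-SVP to M06-2X/6-31G(d)//B3LYP-D3(BJ)/def2-SVP, in electronic energy in the gas phase, raises the barrier, counted from the separated molecules, by 3.5 kcal/mol. The last single point, at M06-2X/6-311+G(d,p), yields a 13.1 kcal/mol barrier at M06-2X/6-311+G(d,p)//B3LYP-D3(BJ)/def2-SVP in the gas phase, in electronic energy, above the separated molecules, with a -21.9 kcal/mol reaction energy at M06-2X/6-311+G(d,p)//B3LYP-D3(BJ)/def2-SVP in the gas phase, in electronic energy, between the separate, relaxed molecules of the two sides for the whole step. Going from B3LYP-D3(BJ)/def2-SVP to M06-2X/6-311+G(d,p)//B3LYP-D3(BJ)/def2-SVP, in electronic energy in the gas phase, raises the barrier, counted from the separated molecules, by 4.6 kcal/mol.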